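The forecaster thought at once of a dipole with an electrophilic carbon end and a nucleophilic oxygen end. The step on the page is `[CH2:1]=[O+:3][O-:5].CO/[CH:4]=[CH:2]\C>>CO[C@H:4]1[CH2:1][O:3][O:5][C@H:2]1C`. The step drawn here, read from left to right, is a 1,3-dipolar cycloaddition of a carbonyl oxide to an alkene. Partner A is `[CH2:1]=[O+:3][O-:5]`, which bears C1, O3 and O5, and partner B is `C/[CH:2]=[CH:4]\OC`, which bears C2 and C4.

Start with what the drawing shows. Partner A is a chain of three heavy atoms, with a positive charge on O3 and a negative charge on O5. Partner B has its double bond between C4 and C2, with a methoxy group on C4 and a methyl group on C2. On the right of the arrow, C1-C4 and O5-C2 are the two new bonds, while C1-O3 and C4-C2 each drop to a single bond. The product is a five-membered ring.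

The forecaster then turned to the alkene. It reasoned that the methoxy group should push electron density onto C2 and leave C4 comparatively electron-poor. Joining C1 to C4 and O5 to C2 would then pair the electrophilic end with the poorer carbon and the nucleophilic end with the richer one. The forecaster judged this a mismatched orientation. It argued that the mismatch should weaken the stabilisation from polar charge transfer. The forecaster concluded that a small but real barrier should remain above the separated molecules.

The look of the transition state came next in that reasoning. The forecaster expected a strongly exothermic step, with two new single bonds paid for by a double bond and a weak dipole. That should give an early transition state with long forming bonds. The mismatch should also even out the two forming bonds, so the two distances were expected to be similar. The forecaster reasoned that the carbon-carbon distance should be somewhat longer than the carbon-oxygen one, with carbon taken as the larger atom.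

The calculation begins with the shape of the path. The path runs in one stage, through an exo transition state.

Take the carbon-carbon bond. It ends with C1-C4 at 1.55 Å at the product end of the path, and the optimised structure has C1-C4 at 2.41 Å at the transition state. The forecast of 2.30 Å for C1-C4 was 0.11 Å too short, which counts as a hit.

The carbon-oxygen bond comes next. It ends with O5-C2 at 1.43 Å at the product end of the path, and the optimised structure has O5-C2 at 2.38 Å at the transition state. On this second distance, the forecast of 2.15 Å for O5-C2 was 0.23 Å too short.

Lengths tell one part of the story, and bond orders tell another. The bond orders are of Wiberg's kind, in the IAO basis and the charges are IAO charges, at B3LYP-D3(BJ)/def2-SVP. Inside the two partners, the structure carries a C1-O3 bond order of 1.40 at the transition state and a C4-C2 bond order of 1.60. How far have the two new bonds come? The bond order of C1-C4 at the transition state, 0.23, and that of O5-C2, 0.19, are about the same. C1-C4 has covered 20% of the way to its product bond order at the transition state, and O5-C2 has covered 18% of the way to its product bond order. The two forming bonds have made 19% of their change in bond order on average. At the transition state, C1-C4 and O5-C2 are about equally far along, with a synchronicity of 0.93 at the transition state. The blind forecast that the transition state would be early holds: the transition state is early.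

What about the electrons? Partner B has given up 0.12 e of charge at the transition state, and partner A has taken up 0.12 e of charge at the transition state. At O5 the path has -0.43 e on O5 at the reactant end of the path and -0.41 e on O5 at the transition state. At C2 it has -0.15 e on C2 at the reactant end of the path and -0.09 e on C2 at the transition state. The orbitals that face each other can be read as two gaps. The gap from the HOMO of partner A to the LUMO of partner B at B3LYP-D3(BJ)/def2-SVP, 7.6 eV, is larger than the gap from the HOMO of partner B to the LUMO of partner A at B3LYP-D3(BJ)/def2-SVP, 3.3 eV.

Energies remain, and a word on their basis belongs here: what follows is electronic energy with zero-point energy at ωB97M-V/def2-TZVP on geometries from B3LYP-D3(BJ)/def2-SVP in the gas phase wherever nothing else is named, with each barrier counted from the separated molecules. Each partner pays to bend into its place at the saddle point. The electronic distortion energy of partner A at B3LYP-D3(BJ)/def2-SVP in the gas phase, 4.1 kcal/mol, is larger than that of partner B, 2.9 kcal/mol. Next comes an electronic interaction energy of -12.4 kcal/mol between the two distorted partners at the transition state at B3LYP-D3(BJ)/def2-SVP in the gas phase.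

The whole step comes out as a reaction energy in electronic energy with zero-point energy between the separate, relaxed molecules of the two sides at ωB97M-V/def2-TZVP//B3LYP-D3(BJ)/def2-SVP in the gas phase that comes to -64.9 kcal/mol.

How high is the climb? Starting from the complex, the calculation has a 4.8 kcal/mol barrier in electronic energy with zero-point energy above the complex of the two partners at ωB97M-V/def2-TZVP//B3LYP-D3(BJ)/def2-SVP in the gas phase. Starting from the separated molecules, it has a 0.0 kcal/mol barrier in electronic energy with zero-point energy above the separated molecules at ωB97M-V/def2-TZVP//B3LYP-D3(BJ)/def2-SVP in the gas phase. The blind forecast of 4.0 kcal/mol for the barrier in electronic energy with zero-point energy above the separated molecules at ωB97M-V/def2-TZVP//B3LYP-D3(BJ)/def2-SVP in the gas phase was 4.0 kcal/mol too high.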